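Let us begin with what the forecaster has in front of it: the structures, the bonds that change, the level and the medium. Every number of the calculation stays hidden from it: energies, lengths, bond orders. On the board we write `O[CH3:4].N[NH:3][CH:9]=O>>O=[CH:9][CH2:4]O.N[NH2:3]`. Partner A is `[CH3:4]O`, which bears C4 and H4, and partner B is `N[NH:3][CH:9]=O`, which bears N3 and C9. We read the labels off together. C4 is the carbon of the methanol, and it carries the hydroxyl group and H4. N3 stands between the terminal amino group and C9, and C9 is the formyl carbon with its oxygen. C4-C9 forms and H4-N3 forms, while C4-H4 breaks and N3-C9 breaks. So the formyl group passes from N3 to C4 while H4 passes from C4 to N3, and the reacting atoms C4, H4, N3 and C9 make a ring of four atoms at the transition state.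

Here is how the forecaster goes from that drawing to its numbers. The forecaster reasoned that this exchange would have to pay for three things on an unactivated carbon. The C4-H4 bond should be strong. H4 should travel along a bent, poorly aligned path. C9 would have to build a bond to C4 and would have to lose the stabilization of its link to N3. The forecaster judged the step to be roughly thermoneutral, since the bonds lost and the bonds gained should roughly balance. It expected a central transition state with C4-C9 partly formed. C4-H4 should be stretched past its normal length, but it should still be unbroken. From all this it inferred a figure for the barrier and a length for each of those two bonds.

Now we turn to the calculation and stay with the geometry. The optimised saddle point comes with a single imaginary frequency of 1727i cm-1. Here C4-H4 makes up 61% of the stretching of the four forming and breaking bonds in the imaginary mode, and H4-N3 makes up 39% of the stretching of the four forming and breaking bonds in the imaginary mode.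

Next comes the new carbon-carbon bond. The calculation has a C4-C9 distance of 1.52 Å at the product end of the path and a C4-C9 distance of 2.09 Å at the transition state. The forecast of 2.05 Å for C4-C9 was 0.04 Å too short, which counts as a hit.

On to the bond that breaks at C4. The path opens with a C4-H4 distance of 1.11 Å at the reactant end of the path and passes through a C4-H4 distance of 1.50 Å at the transition state. The forecast of 1.35 Å for C4-H4 was 0.15 Å too short.

Two bonds of the ring remain. At the amide side we have an N3-C9 distance of 1.35 Å at the reactant end of the path and an N3-C9 distance of 1.57 Å at the transition state. Around at the nitrogen we have an H4-N3 distance of 1.24 Å and an H4-N3 distance of 1.02 Å at the product end of the path.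

Now the bonding. By bond order is meant the Wiberg bond order in the IAO basis, by charge the IAO charge, at B3LYP-D3(BJ)/def2-SVP. How far has each bond come? At the saddle point of our drawing, the bond order of C4-C9 at the transition state, 0.41, is smaller than that of H4-N3, 0.47, and the bond order of N3-C9 at the transition state, 0.79, is larger than that of C4-H4, 0.28. On the forming side, C4-C9 has covered 41% of the way to its product bond order at the transition state, and H4-N3 has covered 50% of the way to its product bond order. On the breaking side, C4-H4 has covered 70% of the way to its product bond order, and N3-C9 has covered 42% of the way to its product bond order. At the transition state, C4-H4 is further along than C4-C9. The four forming and breaking bonds have made 51% of their change in bond order on average at the transition state, and along the path the bonds change in one stage. The blind forecast that the transition state would be central holds: the transition state is central.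

Charge next. Between the two molecules, partner A has given up 0.06 e of charge at the transition state, and partner B has taken up 0.06 e of charge at the transition state. For the frontier orbitals, the gap from the HOMO of partner B to the LUMO of partner A at B3LYP-D3(BJ)/def2-SVP, 8.6 eV, is larger than the gap from the HOMO of partner A to the LUMO of partner B at B3LYP-D3(BJ)/def2-SVP, 7.8 eV.

That brings us to the energies. Energies are given in electronic energy at ωB97M-V/def2-TZVP//B3LYP-D3(BJ)/def2-SVP in the gas phase, unless something else is named, and a barrier is counted from the complex of the two partners. We start with what each molecule pays to take up its shape at the saddle point: the electronic distortion energy of partner A at B3LYP-D3(BJ)/def2-SVP in the gas phase, 40.7 kcal/mol, is larger than that of partner B, 25.0 kcal/mol. Beside that stands an electronic interaction energy of 2.3 kcal/mol between the two distorted partners at the transition state at B3LYP-D3(BJ)/def2-SVP in the gas phase.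

Finally we come to the climb itself. In the calculation, with the saddle point and the minima on both sides kept as optimised at B3LYP-D3(BJ)/def2-SVP, the barrier in electronic energy above the complex of the two partners in the gas phase comes to 83.2 kcal/mol at B3LYP-D3(BJ)/def2-SVP, 82.0 kcal/mol at M06-2X/def2-TZVP and 82.9 kcal/mol at ωB97M-V/def2-TZVP. The blind forecast of 68.0 kcal/mol for the barrier in electronic energy above the complex of the two partners at ωB97M-V/def2-TZVP//B3LYP-D3(BJ)/def2-SVP in the gas phase was 14.9 kcal/mol too low.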